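`CS[C:2]([O:1][CH2:4][C:5](Cl)=[CH2:9])=[S:7]`

A methylthio group sits on C2 and a chlorine on C5 in this reaction: `CS[C:2]([O:1][CH2:4][C:5](Cl)=[CH2:9])=[S:7]>>CS[C:2](=[O:1])[S:7][CH2:9][C:5](Cl)=[CH2:4]`. As drawn, from left to right, this step is a concerted [3,3] rearrangement of an O-allylic thiono compound to the S-allylic thiolo compound. In the reactant C2 carries S7 by a double bond and O1 by a single bond. O1 bears the methylene carbon C4, which is joined to C5, and C5 is double-bonded to the terminal methylene carbon C9, so the chlorine stands on the middle carbon of a three-carbon unit. S7-C9 forms and O1-C4 breaks. C2-O1 rises to a double bond and S7-C2 drops to a single bond. In the three-carbon unit, C4-C5 rises to a double bond and C5-C9 drops to a single bond. In the product C2 is a carbonyl carbon between two sulfurs, S7 bears the methylene carbon C9, and C4 is the new terminal methylene carbon. The geometries come from B3LYP-D3(BJ)/def2-SVP; the barriers, electronic energies in the gas phase, count from the reactant at its lowest located minimum. This step's numbers are for its boat transition state. 27.0 kcal/mol at B3LYP-D3(BJ)/def2-SVP, 32.3 kcal/mol at ωB97M-V/def2-TZVP: this step's barrier moves by +5.3 kcal/mol between the two. Among the 201 steps of its class computed alike the median move is +5.1 kcal/mol; between +4.1 kcal/mol and +5.8 kcal/mol lie eight of ten: this step lies inside that span. What carries over to a next step computed alike is the barrier at B3LYP-D3(BJ)/def2-SVP plus the class's median, with an allowance of 1.0 kcal/mol, as an estimate of the barrier at ωB97M-V/def2-TZVP: eight of ten or more of the counted steps lay inside. With nothing added this step's barrier at B3LYP-D3(BJ)/def2-SVP lies 5.3 kcal/mol from the one at ωB97M-V/def2-TZVP; the class's median brings it to 32.1 kcal/mol, which is 0.2 kcal/mol off: within the allowance. This step is one of the 201 steps counted.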